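`[N-:6]=[N+:8]=[O:3].Fc1cccc(C[C:7]#[CH:9])c1`

The question: how high is the barrier of the step below, and how far does that number differ from one level of theory to another?

The ring in which the bonds change has five atoms at the saddle point: O3, N8 and N6 from `[N-:6]=[N+:8]=[O:3]`, with C7 and C9 from `Fc1cccc(C[C:7]#[CH:9])c1`. The reaction as drawn is `[N-:6]=[N+:8]=[O:3].Fc1cccc(C[C:7]#[CH:9])c1>>Fc1cccc(C[c:7]2[o:3][n:8][n:6][cH:9]2)c1`. The step drawn here, read from left to right, is a 1,3-dipolar cycloaddition of nitrous oxide to an alkyne. In the three-atom chain, O3 is the oxygen end, N6 is the terminal nitrogen and N8 stands in the middle. C7 is the alkyne carbon that carries the methylene link to the fluorinated benzene ring, and C9 is the alkyne carbon that carries hydrogen. O3-C7 forms and N6-C9 forms in the same step, and the product holds a five-membered ring of these atoms, with the methylene group on C7.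

The saddle point and the minima on both sides were optimised at B3LYP-D3(BJ)/def2-SVP in the gas phase, and each other level is a single point on those structures. How far does each of the other levels stand from the level of the geometry, and in which direction? What part does the dispersion term play in the barrier? And what reaction energy does each level give?

What follows is electronic energy at B3LYP-D3(BJ)/def2-SVP in the gas phase, with each barrier counted from the complex of the two partners, wherever nothing else is named.

Start with a change of basis set alone: from B3LYP-D3(BJ)/def2-SVP to B3LYP-D3(BJ)/def2-TZVP//B3LYP-D3(BJ)/def2-SVP the barrier, counted from the complex of the two partners, rises by 1.4 kcal/mol; both barriers are in electronic energy in the gas phase. Next comes the dispersion term: at B3LYP-D3(BJ)/def2-SVP, in electronic energy, the D3(BJ) dispersion term moves the barrier, counted from the complex of the two partners, by 0.5 kcal/mol: the two values count as about the same. A level that has another basis set and leaves out the dispersion term comes after that: from B3LYP-D3(BJ)/def2-SVP to B3LYP/6-31G(d)//B3LYP-D3(BJ)/def2-SVP the barrier, counted from the complex of the two partners, falls by 2.9 kcal/mol; both barriers are in electronic energy in the gas phase. Last stands a level with another functional and another basis set: from B3LYP-D3(BJ)/def2-SVP to M06-2X/6-31G(d)//B3LYP-D3(BJ)/def2-SVP the barrier, counted from the complex of the two partners, rises by 3.6 kcal/mol; both barriers are in electronic energy in the gas phase.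

Now the barriers themselves, in the same order of levels. The calculation gives the step a barrier of 27.7 kcal/mol at B3LYP-D3(BJ)/def2-SVP in the gas phase, in electronic energy, above the complex of the two partners. The first single point yields a barrier of 29.1 kcal/mol at B3LYP-D3(BJ)/def2-TZVP//B3LYP-D3(BJ)/def2-SVP in the gas phase, in electronic energy, above the complex of the two partners. Next in the row stands a barrier of 27.2 kcal/mol at B3LYP/def2-SVP//B3LYP-D3(BJ)/def2-SVP in the gas phase, in electronic energy, above the complex of the two partners. Then comes a barrier of 24.8 kcal/mol at B3LYP/6-31G(d)//B3LYP-D3(BJ)/def2-SVP in the gas phase, in electronic energy, above the complex of the two partners. The row ends with a barrier of 31.3 kcal/mol at M06-2X/6-31G(d)//B3LYP-D3(BJ)/def2-SVP in the gas phase, in electronic energy, above the complex of the two partners.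

The remaining quantity lies between the two ends of the path, taken in the same order of levels. The computed step has a -41.5 kcal/mol reaction energy at B3LYP-D3(BJ)/def2-SVP in the gas phase, in electronic energy, between the minima at the two ends of the path. The first single point yields a -37.8 kcal/mol reaction energy at B3LYP-D3(BJ)/def2-TZVP//B3LYP-D3(BJ)/def2-SVP in the gas phase, in electronic energy, between the minima at the two ends of the path. Next in the row stands a -41.6 kcal/mol reaction energy at B3LYP/def2-SVP//B3LYP-D3(BJ)/def2-SVP in the gas phase, in electronic energy, between the minima at the two ends of the path. Then comes a -46.5 kcal/mol reaction energy at B3LYP/6-31G(d)//B3LYP-D3(BJ)/def2-SVP in the gas phase, in electronic energy, between the minima at the two ends of the path. The row ends with a -47.9 kcal/mol reaction energy at M06-2X/6-31G(d)//B3LYP-D3(BJ)/def2-SVP in the gas phase, in electronic energy, between the minima at the two ends of the path.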